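`C1CC1[C:1]#[N+:4][N-:7][CH:9]=[CH2:8]`

A cyclopropyl group sits on C1, the carbon end of the nitrile imine unit, and a vinyl group sits on N7, its nitrogen end: `C1CC1[C:1]#[N+:4][N-:7][CH:9]=[CH2:8]>>C1CC1[C:1]1=[N:4][N:7]=[CH:9][CH2:8]1`. The step drawn here, read from left to right, is a 1,5-electrocyclisation of an N-vinyl nitrile imine. In the reactant, C1 is triply bonded to N4; N4 carries a formal positive charge and N7 a formal negative charge. The vinyl group is made up of C9, which bears one hydrogen, and C8, a methylene end doubly bonded to C9. The product is a five-membered ring of three carbons and two adjacent nitrogens, and it carries no formal charges. The one new bond is C1-C8, which joins the carbon end of the nitrile imine unit to the methylene end of the vinyl group. As drawn, no bond breaks. C9-C8 drops to a single bond and N7-C9 rises to a double bond. C1-N4, triple in the reactant, is a double bond in the product. C8 is now the ring's methylene carbon, with both of its hydrogens in place. Throughout this class one molecule becomes another; energies, geometries and harmonic frequencies alike come from B3LYP-D3(BJ)/def2-SVP, gas phase; both reaction energies are taken between the reactant and the product, each at its lowest located minimum, the reactant side's energy being taken off the product side's. For this step the calculation gives a reaction energy of -38.2 kcal/mol in electronic energy and of -36.7 kcal/mol with zero-point energy: its correction is +1.5 kcal/mol. With the count of molecules unchanged no vibration is won from free motion or lost to it; each vibration holds zero-point energy even at absolute zero, and the correction comes from how stiff the vibrations are on either side. Taking every class together, over 14,077 computed steps in which one molecule becomes another, none larger than 26 non-hydrogen atoms, around a median of 0.0 kcal/mol, four in five of the corrections lie from -0.9 kcal/mol to +1.8 kcal/mol; for any such step of a class not counted here the electronic reaction energy stands as the estimate; margin 1.8 kcal/mol. Among 133 counted steps of this class the median correction is +1.5 kcal/mol; +1.2 kcal/mol to +1.7 kcal/mol holds four in five; the step told here stands inside that range. The finer rule puts the reaction energy with zero-point energy of a further step of the class at its electronic reaction energy plus 1.5 kcal/mol, margin 0.3 kcal/mol, as far as that range reaches from the median; the margins told here describe the correction's spread, not the reaction energy's accuracy. Worked on this step, the rule by the count of molecules keeps -38.2 kcal/mol; computed: -36.7 kcal/mol; 1.5 kcal/mol apart, inside the count's margin of 1.8 kcal/mol. With the class's median, -38.2 kcal/mol plus 1.5 kcal/mol, the estimate for this step, -36.7 kcal/mol, meets the computed value to the tenth; on this step the class's rule is the closer of the two. On the same geometries the more reliable ωB97M-V/def2-TZVP gives this step an electronic reaction energy of -50.1 kcal/mol.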